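Two drawings open the account: `C[C@@H:12]([OH:4])[C@H:6]1CCO1>>C[CH2:12][C@:6]1([OH:4])CCO1` is the first reaction, and `N[c:7]1[n:13][c:8]([OH:10])[cH:11][nH:3]1>>N[C+:7]([N:13]=[C:8]=[CH:11][OH:10])[NH-:3]` is the second reaction. Where a hydroxyl group and a hydrogen trade places between two neighbouring carbons at a four-membered ring, and where a hydroxyl group moves between two neighbouring ring carbons and a five-membered ring opens, which of the two barriers is the higher, in electronic energy and in free energy?

The molecule of the first reaction is `C[C@@H:12]([OH:4])[C@H:6]1CCO1`. Its ring has four members, three carbons and one oxygen. C6 is the ring carbon bonded directly to the ring oxygen, and two methylene groups lead from C6 around to that oxygen. Outside the ring, C6 carries the hydrogen H6 and a side chain. C12 is the side-chain carbon bonded to C6, and it bears a hydroxyl group with the oxygen O4, one further hydrogen and a methyl group. Two neighbouring carbons, C6 and C12, thus each hold one atom to watch: H6 on C6 and O4 on C12.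

Four bonds change in the first reaction, two breaking and two forming. C6-H6 breaks, and C12-O4 breaks. C12-H6 forms, and O4-C6 forms. H6 and O4 thus trade places across the pair C6 and C12, and the bond between these two carbons stays in place. All four changing bonds run among the same four atoms, and the reacting atoms form a ring of four atoms at the transition state. The ring of the molecule itself stands outside this list: its oxygen and its two methylene groups keep their bonds.

The product is `C[CH2:12][C@:6]1([OH:4])CCO1`. The four-membered ring is still there, with the same ring oxygen and the same two methylene groups. C6 now bears the hydroxyl group, so one ring carbon holds two oxygens, the ring oxygen and O4, an arrangement absent from the reactant. C6 carries no hydrogen any more. C12 now bears two hydrogens, the former H6 among them, and with the methyl group it makes up an ethyl side chain.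

The molecule of the second reaction is `N[c:7]1[n:13][c:8]([OH:10])[cH:11][nH:3]1`. Its ring has five members, C7, N13, C8, C11 and N3: three carbons and two nitrogens. C7 lies between the two ring nitrogens and carries an amino group outside the ring. C8 bears the hydroxyl group with the oxygen O10. C11 carries a hydrogen, N3 carries a hydrogen, and N13 carries none.

Three bonds of the second reaction are drawn as forming or breaking. O10-C11 forms, C8-O10 breaks, and C11-N3 breaks. The hydroxyl group thus moves from C8 to its ring neighbour C11, and the ring opens at C11-N3, which is lost. N13-C8 rises to a double bond, and C7-N13 drops to a single bond. The reacting atoms form a ring of six atoms at the transition state.

The product is `N[C+:7]([N:13]=[C:8]=[CH:11][OH:10])[NH-:3]`. No ring remains: the atoms of the old ring now make an open chain that runs from N3 through C7 and N13 to C8 and C11, with O10 at its end. C8 carries double bonds to both of its neighbours, N13 and C11. C11 keeps its hydrogen and now bears the hydroxyl group. C7 holds the amino group, N13 and N3, and it is drawn with a formal positive charge. N3 keeps its hydrogen and is drawn with a formal negative charge. The reactant is drawn with no formal charge anywhere.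

Read side by side, the two drawings share several things. In each, one molecule goes in and one molecule comes out, with the same atoms on both sides. In each, a hydroxyl group leaves one carbon for the carbon next to it. Each starting molecule holds seven atoms other than hydrogen and has one ring.

They part in much else. The first molecule contains carbon, oxygen and hydrogen alone, and the second also holds three nitrogens. The first reaction keeps its ring, and the second reaction opens its ring. The first product is drawn with no formal charge, and the second product is drawn with a pair of opposite formal charges. In the first reaction a hydrogen moves from one carbon to the next; in the second reaction every hydrogen stays on the atom that held it. The drawing of the first molecule shows ten bonds to hydrogen, and that of the second shows five.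

For this pair as a whole, in the first reaction a hydrogen is among the atoms whose bonds form or break, in the second reaction none is; both start from one molecule and end as one; the two are paired because their electronic barriers lie within 5.0 kcal/mol, their heavy atoms within three, they share no molecule and are not of one class.

All barriers here stand at ωB97M-V/def2-TZVP on geometries from B3LYP-D3(BJ)/def2-SVP in the gas phase; each barrier is counted from the minimum at the reactant end of the path. A frequency calculation at B3LYP-D3(BJ)/def2-SVP gives the zero-point and thermal terms; the temperature is 298.15 K.

For the first reaction, in kcal/mol: 98.7 in electronic energy, 92.9 with zero-point energy, 93.4 as an enthalpy, 92.6 as a free energy (harmonic, 1 atm), 92.6 as a free energy (low modes after Grimme, 1 M).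

From electronic energy to free energy, the second reaction's barrier in kcal/mol reads 99.8 (electronic energy), 96.1 (zero-point energy added), 96.5 (enthalpy), 95.1 (free energy, harmonic, 1 atm), 95.3 (free energy, low modes after Grimme, 1 M).

From 1 atm to 1 M neither free-energy barrier moves: in each reaction one species becomes one saddle point. What is left of the last step once the standard state is set aside, 0.0 in the first reaction and +0.2 kcal/mol in the second, is the low modes' treatment after Grimme.

The second reaction's barrier is the higher in both: by 1.1 kcal/mol in electronic energy and by 2.7 kcal/mol in free energy (low modes after Grimme, 1 M), a gap wider by 1.6 kcal/mol. Step by step, the first reaction's barrier less the second's changes by -2.1 with zero-point energy, by +0.1 on the way to enthalpy, by +0.6 on the way to free energy and by -0.2 kcal/mol in the last step: together -1.6 kcal/mol, from -1.1 kcal/mol in electronic energy to -2.7 kcal/mol in free energy (low modes after Grimme, 1 M); a plus raises the first reaction's barrier against the second's. Of the four steps zero-point energy moves the gap most; in 74 of every 100 pairs of this kind (a hydrogen at the changing bonds in one reaction alone; both from one molecule to one) drawn as this one is, computed alike, in which one step leads at all, the same step leads; zero-point energy and the step to free energy pull against each other. With zero-point energy the first reaction's barrier changes by -5.8 and the second reaction's by -3.7 kcal/mol: the lower step, by 2.1 kcal/mol, is the first reaction's.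

C6-H6 sits on the four-membered ring: it joins the ring carbon C6, which also carries the side chain, to H6. Side by side, above 2,500 cm-1 the first reaction has ten modes in the reactant and nine at the saddle point, the second five and five; in both the first count equals the number of bonds to hydrogen atoms; in the first reaction one bond to hydrogen breaks, C6-H6, and one such mode is missing at the saddle point; in the second reaction none breaks and none is missing.

In the drawing of the second reaction, hydrogen sits on the amino group, on O10, on C11 and on N3. Across both reactions, the modes above 2,500 cm-1 move the first reaction's barrier by -3.6 and the second's by -0.2 kcal/mol: the first reaction's part is the lower by 3.4 kcal/mol; all other modes together move the first's by -2.2 and the second's by -3.5 kcal/mol.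

Of all the hydrogens in the two drawings, H6 alone changes its partner, going from C6 to C12. In this pair, as in 79 of 100 pairs of this kind, the reaction with a hydrogen among the atoms whose bonds form or break has the lower zero-point step; this share is counted over all pairs of the kind, and asks only which zero-point step is the lower. The modes above 2,500 cm-1 are the stretches of the bonds to hydrogen; in the first reaction the hydrogen whose bond breaks has no such stretch at the saddle point, and that stretch's zero-point energy comes off the barrier; of the 3.4 kcal/mol that the modes above 2,500 cm-1 put between the two zero-point steps, all other modes together take back 1.3 kcal/mol.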